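`Brc1ccc(-[c:7]2[n:6][n:8][cH:9][n:1][n:5]2)cc1.C[C:2]#[CH:4]>>C[C:2]1=[CH:4][C@@H:9]2[N:8]=[N:6][C@@:7]1(c1ccc(Br)cc1)[N:5]=[N:1]2`

`Br[c:7]1[n:6][n:8][cH:9][n:1][n:5]1.C[C:2]#[CH:4]>>C[C:2]1=[CH:4][C@H:9]2[N:8]=[N:6][C@:7]1(Br)[N:5]=[N:1]2`

One class holds both reactions shown: taken from left to right as drawn, either one is a Diels-Alder reaction of an azine with an alkyne.

One group separates the two reactions: C7 carries a 4-bromophenyl group in the 4-bromophenyl member and a bromine atom in the bromo member. The left-hand side of each reaction holds two molecules, the azine and the alkyne. The azine is a six-membered ring of C7, N6, N8, C9, N1 and N5, with a hydrogen on C9. The alkyne has its triple bond between C2, which bears a methyl group, and C4, which bears a hydrogen. The right-hand side holds one bicyclic molecule, in which C7 and C9 are the bridgeheads, linked by three two-atom bridges: C2-C4, N6-N8 and N5-N1. Two bonds form, C7-C2 and C9-C4, and no link between two atoms is lost. C2-C4, a triple bond on the left-hand side, is a double bond on the right-hand side. C7-N5, C7-N6, N1-C9 and N8-C9 each drop to a single bond, while N5-N1 and N6-N8 each rise to a double bond. The changed group stands directly on C7, an atom whose bonds change, on both sides of each reaction. In the 4-bromophenyl member, a carbon of the benzene ring is attached to C7, and the bromine atom sits at the ring position opposite that attachment. In the bromo member, the bromine atom itself is attached to C7.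

One definition serves both members: right-hand side less left-hand side, taken between the separate, relaxed molecules of the two sides; which member has the lower, that is the more negative, reaction energy is said only for differences above 1.0 kcal/mol; structures are not part of the comparison: reactants and products are the gas-phase ones in both media; the level B3LYP-D3(BJ)/def2-SVP and electronic energy are common to the four reaction energies.

The 4-bromophenyl member has a reaction energy of -35.2 kcal/mol in the gas phase, the bromo member one of -39.8 kcal/mol; the bromo member's reaction energy is the lower of the two, by 4.6 kcal/mol.

Taken in a conductor-like polarizable continuum model of acetonitrile, the reaction energy is -32.5 kcal/mol in the 4-bromophenyl member's case and -36.7 kcal/mol in the bromo member's, so that the bromo member lies 4.2 kcal/mol lower.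

Run the bromo member's reaction forwards and the 4-bromophenyl member's backwards, on paper: the energy of that exchange is the bromo member's reaction energy less the 4-bromophenyl member's.

The shifts from the gas phase to the conductor-like model of acetonitrile are +2.7 kcal/mol (the 4-bromophenyl member) and +3.1 kcal/mol (the bromo member); with its sign, the difference is -4.6 kcal/mol before and -4.2 kcal/mol after the change, 0.4 kcal/mol apart.

In this class, where 100 pairs of 84 reactions are counted, a pair's difference changes by a median of 0.4 kcal/mol, against 3.2 kcal/mol for a reaction energy alone, both as sizes; in eight pairs out of ten the change is 0.7 kcal/mol or less; of 82 pairs with a lower member in the gas phase, that member is still the lower in the conductor-like model of acetonitrile in 74, the other one in none, and the call is too close in 8; this pair was itself counted for the class.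

If a pair is a new one of this class, the difference in the conductor-like model of acetonitrile can be put equal to the one in the gas phase, a rule that is off by 0.7 kcal/mol or less eight times out of ten; the lower member stays the lower in 74 of 82 pairs that can be ranked; a difference changes by 0.4 kcal/mol in the median, a reaction energy on its own shifts by 3.2 kcal/mol: at least twice as much; the 0.7 kcal/mol reflects how the differences scatter, not how accurate the continuum model is.

Carried over unchanged, this pair's difference would be off by 0.4 kcal/mol, within the 0.7 kcal/mol allowed; in the gas phase as in the conductor-like model of acetonitrile, the lower reaction energy belongs to the bromo member.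

How often such an estimate holds was counted on some computed cases of the class; for further cases it may hold less often.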